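`CC[N+:4](=[CH2:3])[O-:7].N#CC[CH:8]=[CH2:1]`

Five atoms make up the ring in which the bonds change at the saddle point: C3, N4 and O7 of `CC[N+:4](=[CH2:3])[O-:7]`, and C8 and C1 of `N#CC[CH:8]=[CH2:1]`. The approach is exo. What has to happen can be read from the structures. C3-C8 forms and O7-C1 forms, while C3-N4 drops to a single bond and C8-C1 drops to a single bond. The product is `CC[N:4]1[CH2:3][C@@H:8](CC#N)[CH2:1][O:7]1`, in which the cyanomethyl group stands on C8 and the ethyl group stays on N4.

Before any energy is quoted, a sceptic asks what kind of number it is and from where it is counted. Here is the convention: what follows is electronic energy at B3LYP-D3(BJ)/def2-SVP in the gas phase wherever nothing else is named, with each barrier counted from the separated molecules. The saddle point and the minima on both sides were optimised there, and every other level is a single point on those structures.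

How high is the climb at the geometry's own level? The optimised structures give a barrier of 8.3 kcal/mol in electronic energy above the separated molecules at B3LYP-D3(BJ)/def2-SVP in the gas phase.

What does that number owe to the level at which it was taken? The other levels are asked one by one, beginning with the one nearest in name. In electronic energy in the gas phase, the change from B3LYP-D3(BJ)/def2-SVP to B3LYP/6-31G(d)//B3LYP-D3(BJ)/def2-SVP raises the barrier, counted from the separated molecules, by 6.2 kcal/mol. Next come the two levels that share another name. In electronic energy in the gas phase, the change from B3LYP-D3(BJ)/def2-SVP to M06-2X/6-31G(d)//B3LYP-D3(BJ)/def2-SVP moves the barrier, counted from the separated molecules, by 0.7 kcal/mol, which counts as about the same. With the other basis set of that pair, in electronic energy in the gas phase, the change from B3LYP-D3(BJ)/def2-SVP to M06-2X/6-311+G(d,p)//B3LYP-D3(BJ)/def2-SVP raises the barrier, counted from the separated molecules, by 3.4 kcal/mol. Two levels remain, both in the basis set of the geometry. In electronic energy in the gas phase, the change from B3LYP-D3(BJ)/def2-SVP to PBE0-D3(BJ)/def2-SVP//B3LYP-D3(BJ)/def2-SVP lowers the barrier, counted from the separated molecules, by 1.5 kcal/mol. In electronic energy in the gas phase, the change from B3LYP-D3(BJ)/def2-SVP to ωB97X-D/def2-SVP//B3LYP-D3(BJ)/def2-SVP raises the barrier, counted from the separated molecules, by 2.1 kcal/mol.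

Which barriers stand behind these shifts? In the same order, the single points yield a barrier of 14.6 kcal/mol in electronic energy above the separated molecules at B3LYP/6-31G(d)//B3LYP-D3(BJ)/def2-SVP in the gas phase. Then comes a barrier of 9.0 kcal/mol in electronic energy above the separated molecules at M06-2X/6-31G(d)//B3LYP-D3(BJ)/def2-SVP in the gas phase. Its partner has a barrier of 11.8 kcal/mol in electronic energy above the separated molecules at M06-2X/6-311+G(d,p)//B3LYP-D3(BJ)/def2-SVP in the gas phase. After that stands a barrier of 6.9 kcal/mol in electronic energy above the separated molecules at PBE0-D3(BJ)/def2-SVP//B3LYP-D3(BJ)/def2-SVP in the gas phase. The list closes with a barrier of 10.4 kcal/mol in electronic energy above the separated molecules at ωB97X-D/def2-SVP//B3LYP-D3(BJ)/def2-SVP in the gas phase.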